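How high is the barrier for the step drawn below, and what does its transition state look like?

Let us begin with what the forecaster could see, and what it could not. It had the structures, the bonds that change, the level and the medium, and it had no number of the calculation. Here is the step as it saw it: `CCO[C:8]1=[C:9](C)[N:4](c2ccccc2)[C:2](=[O:10])[C:7]1=[O:6]>>CCO[C:8](/[C:9](C)=[N:4]/c1ccccc1)=[C:7]=[O:6].[C-:2]#[O+:10]`.

As drawn, from left to right, this step is a loss of carbon monoxide from a pyrrole-2,3-dione to an imidoylketene.

Read the left side slowly. The ring has five atoms: N4, C2, C7, C8 and C9. C2 carries O10 and C7 carries O6, so two carbonyl carbons sit side by side. N4 bears the phenyl group, C8 the ethoxy group and C9 the methyl group, and the ring's double bond joins C8 and C9. On the right side, C2 and O10 have gone off as carbon monoxide. N4-C2 and C2-C7 break. N4-C9 rises to a double bond, C7-C8 rises to a double bond and C8-C9 drops to a single bond, so the ring opens into a chain that ends in the ketene.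

Now the forecast. The forecaster reasoned that two sigma bonds would be lost for one pi bond and a stronger carbon-oxygen bond in the leaving molecule. It concluded that the step should be uphill and the transition state late, with both breaking bonds already long. The forecaster reasoned that C2-C7 would be the weakest bond in the ring because it links two carbonyl carbons. The ethoxy group on C8 was thought to weaken that bond further by making C7 a good ketene precursor. The forecaster expected C2-C7 to be the more stretched of the two at the transition state. The forecaster judged N4-C2 to be an amide bond that would hold on longer and stretch less. The forecaster argued that the amide stabilisation lost on the way should keep the barrier high.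

Let us take the calculation one question at a time, with the breaking bonds as the opening question. Look at N4-C2. The path starts from N4-C2 at 1.40 Å at the reactant end of the path and reaches N4-C2 at 2.24 Å at the transition state. The forecast of 1.80 Å for N4-C2 was 0.44 Å too short.

The other breaking bond comes next. The optimised structures have C2-C7 at 1.57 Å at the reactant end of the path and C2-C7 at 2.36 Å at the transition state. On this second distance, the forecast of 2.15 Å for C2-C7 was 0.21 Å too short.

Now the height of the climb. What follows is electronic energy at ωB97M-V/def2-TZVP on geometries from B3LYP-D3(BJ)/def2-SVP in the gas phase wherever nothing else is named, with each barrier counted from the minimum at the reactant end of the path. For this step the calculation comes to a barrier in electronic energy above the minimum at the reactant end of the path at ωB97M-V/def2-TZVP//B3LYP-D3(BJ)/def2-SVP in the gas phase that comes to 45.0 kcal/mol. The blind forecast of 36.0 kcal/mol for the barrier in electronic energy above the minimum at the reactant end of the path at ωB97M-V/def2-TZVP//B3LYP-D3(BJ)/def2-SVP in the gas phase was 9.0 kcal/mol too low.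

That leaves the look of the transition state, and for this we need the bonds as a whole. By bond order is meant the Wiberg bond order in the IAO basis, by charge the IAO charge, at B3LYP-D3(BJ)/def2-SVP. Begin with the pair that breaks. The bond order of N4-C2 at the transition state, 0.22, and that of C2-C7, 0.18, are about the same. The unit that leaves carries a C2-O10 bond order of 2.39 at the transition state. The chain that remains has an N4-C9 bond order of 1.67, a C7-C8 bond order of 1.47 and a C8-C9 bond order of 1.12. Its ketene end shows a C7-O6 bond order of 2.01.

The charges are worth a look as well. The leaving carbon appears as C2 with a charge of 0.38 e at the reactant end of the path and as C2 with a charge of 0.17 e at the transition state. The atom it parts from appears as C7 with a charge of 0.27 e at the reactant end of the path and as C7 with a charge of 0.41 e at the transition state. Along the whole way, the path has a single stage.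

How far have the breaking bonds come? N4-C2 has made 82% of its change in bond order at the transition state, and C2-C7 has made 79% of its change in bond order. On average the two breaking bonds stand at 80% of their change in bond order. The blind forecast that the transition state would be late holds: the saddle point is late.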